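Which bonds change in `c1ccc(-c2cc[n:7]cc2)cc1.C[C:8](=[O:4])[O:9][OH:1]>>c1ccc(-c2cc[n+:7]([O-:1])cc2)cc1.C[C:8]([OH:4])=[O:9]`, and what can I say of its barrier?

The step drawn here, read from left to right, is an oxidation of a pyridine at nitrogen to its N-oxide by a peracid.

Two bonds have to form, N7-O1 and H1-O4, and two have to break, O1-H1 and O1-O9. The left-hand side holds two molecules. In the first, N7 is the one nitrogen of a pyridine ring; it has two ring carbons as neighbours, with no hydrogen and no formal charge. A phenyl ring hangs from the ring carbon that lies two carbons away from N7 in each direction. The second molecule is peracetic acid. Its C8 carries a methyl group, a double bond to O4 and a single bond to O9; O9 is bonded to O1, and O1 ends the chain with H1. The outer peroxide oxygen O1 passes to N7, and H1 passes to O4, the carbonyl oxygen of the same molecule. C8-O4 drops to a single bond, and O9-C8 rises to a double bond. On the right-hand side, N7 carries a formal positive charge and O1, bonded to N7 alone, carries a formal negative charge. The second product is acetic acid.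

The geometries are those optimised in the gas phase, and a solvent model enters by single-point energies on them; one level serves throughout, B3LYP-D3(BJ)/def2-SVP, and the energies are electronic; a barrier is counted from the separated molecules. From a conductor-like polarizable continuum model of acetonitrile to the SMD (solvation model based on density) continuum model of acetonitrile this step's barrier goes from 7.4 kcal/mol to 8.8 kcal/mol; the shift with the change of model is +1.4 kcal/mol. With 55 steps of this class counted, the shift of the barrier has +1.4 kcal/mol as its median and +0.9 kcal/mol to +1.7 kcal/mol as the span of eight in ten; this step belongs to those counted and lies within that span. When a further step of the class is taken up, the barrier in the conductor-like model of acetonitrile plus 1.4 kcal/mol serves as the estimate of the one in the SMD model of acetonitrile, in most cases within 0.5 kcal/mol, the farthest that the span runs from its median; what the margin covers is the shift's spread among the counted steps, not a model's error. Put to this step, the rule gives 7.4 kcal/mol plus 1.4 kcal/mol, or 8.8 kcal/mol: to the tenth the barrier computed in the SMD model of acetonitrile; with nothing added the gap would be 1.4 kcal/mol.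

How often such an estimate holds was counted on some computed cases of the class; for further cases it may hold less often.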